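The 2-methoxyphenyl member: `COc1cccc[c:3]1-[c:6]1[n:5][o:8][c:1](=O)[o:2]1>>COc1cccc[c:3]1[N:5]=[C:6]=[O:2].O=[C:1]=[O:8]`. The 2-pyridyl member: `O=[c:1]1[o:8][n:5][c:6](-[c:3]2ccccn2)[o:2]1>>O=[C:1]=[O:8].c1cc[c:3]([N:5]=[C:6]=[O:2])nc1`. Taken from left to right as drawn, the one reaction is a loss of carbon dioxide from a dioxazolone to an isocyanate (the Lossen type) and so is the other.

Both members have the same five-membered dioxazolone ring on the left-hand side, with a carbonyl oxygen outside the ring and a six-membered ring attached to it. The atoms carry the same labels in both members: C6 is bonded to C3, and the dioxazolone ring is closed by N5, O8, C1 and O2. Two molecules stand on each right-hand side: carbon dioxide, which holds C1, O8 and the carbonyl oxygen, and an isocyanate, in which N5 carries C3 and C6 carries O2. The bond changes are common to both members. C3-N5 forms. C3-C6, N5-O8 and C1-O2 break. C6-O2 and O8-C1 each rise to a double bond.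

The one changed group is the six-membered ring attached through C3. It stands on C6 on the left-hand side and on N5 on the right-hand side, and C3, an atom whose bonds change, belongs to the group itself. In the 2-methoxyphenyl member, the ring has six carbons, and a methoxy group stands on a carbon bonded to C3, with its oxygen two bonds from C3. In the 2-pyridyl member, a ring nitrogen is bonded directly to C3, and the ring has no methoxy group.

Structures are not part of the comparison: reactants and products are the gas-phase ones in both media; reaction energies are ranked with their signs, the more negative being the lower, and not ranked at 1.0 kcal/mol or less apart; a reaction energy is, for both members, the difference between the separate, relaxed molecules of the two sides, left-hand side subtracted from right-hand side; what is compared throughout is the electronic reaction energy at B3LYP-D3(BJ)/def2-SVP. In the gas phase the reaction energy of the 2-methoxyphenyl member is -44.1 kcal/mol and that of the 2-pyridyl member -47.1 kcal/mol; the 2-pyridyl member's reaction energy is the lower of the two, by 3.0 kcal/mol. The reaction energies in a conductor-like polarizable continuum model of acetonitrile are -41.8 kcal/mol (the 2-methoxyphenyl member) and -44.9 kcal/mol (the 2-pyridyl member); the two differ by 3.1 kcal/mol, with the 2-pyridyl member the lower. The 2-pyridyl member's reaction energy less the 2-methoxyphenyl member's equals the energy of an exchange on paper, in which the 2-pyridyl member's reaction runs forwards and the 2-methoxyphenyl member's backwards. The 2-methoxyphenyl member's reaction energy shifts by +2.3 kcal/mol between the gas phase and the conductor-like model of acetonitrile; the 2-pyridyl member's shifts by +2.2 kcal/mol; the difference was -3.0 kcal/mol and becomes -3.1 kcal/mol: a change of 0.1 kcal/mol. The count for this class covers 269 pairs built from 190 reactions: this change of medium shifts a reaction energy by 1.1 kcal/mol and the difference within a pair by 0.2 kcal/mol, median sizes; in eight pairs out of ten the difference changes by at most 0.5 kcal/mol; ranking is possible in the gas phase for 104 pairs: in the conductor-like model of acetonitrile the ranking comes out the same in 96, opposite in none, too close to call in 8; this pair was itself counted. If a further pair from the class is to be judged, estimate the difference in the conductor-like model of acetonitrile by the one in the gas phase; eight times out of ten the two lie within 0.5 kcal/mol; of the 104 ranked pairs the ranking survives in 96; single reaction energies are shifted at least twice as much, 1.1 kcal/mol against 0.2 kcal/mol in the median; agreement between the two settings is counted; the accuracy of the continuum model is a separate matter. The rule, applied to this pair, misses by 0.1 kcal/mol, within the 0.5 kcal/mol allowed; and the 2-pyridyl member keeps the lower reaction energy from the gas phase to the conductor-like model of acetonitrile.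

How often such an estimate holds was counted on some computed cases of the class; for further cases it may hold less often.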